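On the diene `N#C[C:5]([CH:4]=[CH2:7])=[CH2:6]` the cyano group sits on C5, one of the two inner carbons, right next to the methylene end C6, while the other methylene end, C7, hangs on C4, which carries only hydrogen. In the thiocarbonyl compound `C[C:9](C1CC1)=[S:8]`, C9 bears a methyl group and a cyclopropyl group and is double-bonded to S8. The product is `C[C@:9]1(C2CC2)[CH2:7][CH:4]=[C:5](C#N)[CH2:6][S:8]1`. C7-C9 and C6-S8 are the two new bonds, and they close a six-membered ring that contains sulfur. C4-C5 rises to a double bond, while C7-C4, C5-C6 and C9-S8 each drop to a single bond.

The step drawn here, read from left to right, is a hetero-Diels-Alder reaction of a diene with a thiocarbonyl compound.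

What does it cost to reach the saddle point? And how far does that figure move with the kind of energy, the method and the medium?

The level is ωB97M-V/def2-TZVP//B3LYP-D3(BJ)/def2-SVP in the gas phase, the energies are given in electronic energy and a barrier is counted from the separated molecules, unless something else is named. The step shows a 14.8 kcal/mol barrier above the separated molecules, in electronic energy at ωB97M-V/def2-TZVP//B3LYP-D3(BJ)/def2-SVP in the gas phase.

Zero-point energy is the first term to bring in, and the saddle point then stands at a 16.1 kcal/mol barrier above the separated molecules, in electronic energy with zero-point energy at ωB97M-V/def2-TZVP//B3LYP-D3(BJ)/def2-SVP in the gas phase. Enthalpy comes next, with a 15.5 kcal/mol barrier above the separated molecules, in enthalpy at ωB97M-V/def2-TZVP//B3LYP-D3(BJ)/def2-SVP in the gas phase. The free energy of activation is the gap in free energy between the saddle point and the starting molecules, the quantity that sets how fast a step runs. The plain harmonic treatment yields a 29.3 kcal/mol barrier above the separated molecules, in free energy (harmonic, 1 atm) at ωB97M-V/def2-TZVP//B3LYP-D3(BJ)/def2-SVP in the gas phase. A separate handling of the low modes yields a 30.0 kcal/mol barrier above the separated molecules, in free energy (low modes after Grimme, 1 atm) at ωB97M-V/def2-TZVP//B3LYP-D3(BJ)/def2-SVP in the gas phase. Turning to the other standard state, the calculation arrives at a 27.4 kcal/mol barrier above the separated molecules, in free energy (harmonic, 1 M) at ωB97M-V/def2-TZVP//B3LYP-D3(BJ)/def2-SVP in the gas phase. Its counterpart with the low modes handled separately is a 28.1 kcal/mol barrier above the separated molecules, in free energy (low modes after Grimme, 1 M) at ωB97M-V/def2-TZVP//B3LYP-D3(BJ)/def2-SVP in the gas phase.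

Now the method, with the structures left untouched. Keeping the structures of the saddle point and of the minima on both sides as B3LYP-D3(BJ)/def2-SVP gave them, the barrier in electronic energy above the separated molecules in the gas phase is 8.1 kcal/mol at B3LYP-D3(BJ)/def2-SVP, 13.9 kcal/mol at M06-2X/def2-TZVP, 6.5 kcal/mol at PBE0-D3(BJ)/def2-SVP, 14.9 kcal/mol at ωB97X-D/6-311+G(d,p) and 14.8 kcal/mol at ωB97M-V/def2-TZVP. Taken one at a time, set against B3LYP-D3(BJ)/def2-SVP, M06-2X/def2-TZVP//B3LYP-D3(BJ)/def2-SVP raises the barrier, counted from the separated molecules, by 5.8 kcal/mol; both barriers are in electronic energy in the gas phase. In the same comparison, set against B3LYP-D3(BJ)/def2-SVP, PBE0-D3(BJ)/def2-SVP//B3LYP-D3(BJ)/def2-SVP lowers the barrier, counted from the separated molecules, by 1.6 kcal/mol; both barriers are in electronic energy in the gas phase. Last of the three, set against B3LYP-D3(BJ)/def2-SVP, ωB97X-D/6-311+G(d,p)//B3LYP-D3(BJ)/def2-SVP raises the barrier, counted from the separated molecules, by 6.8 kcal/mol; both barriers are in electronic energy in the gas phase.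

Solvent comes at the end, through four continuum treatments. For the first, the barrier, counted from the separated molecules, moves by 0.4 kcal/mol on the way from the gas phase into a conductor-like polarizable continuum model of acetonitrile, at B3LYP-D3(BJ)/def2-SVP, in electronic energy: the two values count as about the same. For the second, the barrier, counted from the separated molecules, moves by 0.4 kcal/mol on the way from the gas phase into the SMD (solvation model based on density) continuum model of acetonitrile, at B3LYP-D3(BJ)/def2-SVP, in electronic energy: the two values count as about the same. For the third, the barrier, counted from the separated molecules, moves by 0.2 kcal/mol on the way from the gas phase into a conductor-like polarizable continuum model of toluene, at B3LYP-D3(BJ)/def2-SVP, in electronic energy: the two values count as about the same. For the fourth, the barrier, counted from the separated molecules, moves by 0.8 kcal/mol on the way from the gas phase into the SMD (solvation model based on density) continuum model of toluene, at B3LYP-D3(BJ)/def2-SVP, in electronic energy: the two values count as about the same.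

Where does the step lead? The step shows a reaction energy of -28.9 kcal/mol between the minima at the two ends of the path, in electronic energy at B3LYP-D3(BJ)/def2-SVP in the gas phase. It also shows a reaction energy of -32.3 kcal/mol between the minima at the two ends of the path, in electronic energy at ωB97M-V/def2-TZVP//B3LYP-D3(BJ)/def2-SVP in the gas phase.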